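Let us start where the forecaster started. It could see the drawn structures, the bonds that change, the level of theory and the medium, and it knew what was being asked. What could it not see? Any number from the calculation: no energy, no length, no charge.

Here is the step as you would have met it: `C[CH:5]=[N+:6]=[N-:9].C[C:2](C1CCC1)=[CH2:8]>>C[C@H:5]1[N:6]=[N:9][C@@:2](C)(C2CCC2)[CH2:8]1`. As drawn, from left to right, this step is a 1,3-dipolar cycloaddition of a diazo compound to an alkene. Partner A is `C[CH:5]=[N+:6]=[N-:9]`, which bears C5, N6 and N9, and partner B is `[CH2:8]=[C:2](C)C1CCC1`, which bears C2 and C8. Read the structures with care. In partner A, C5 carries a methyl group and stands at one end of a chain through N6 to N9. In partner B, C2 carries a methyl group and a cyclobutyl ring, while C8 is a plain methylene end. Two bonds form, C5-C8 and N9-C2. C8-C2 and C5-N6 each drop to a single bond. The product is a five-membered ring of C5, N6, N9, C2 and C8.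

What would you forecast from that alone? The forecaster judged both partners to be electron-rich by substitution, and it reasoned that the orbital gap between them should be not especially small. It expected the two alkyl groups on C2 to slow the reaction as well. The forecaster inferred a figure for the barrier from those two points.

And the two forming bonds, how long should they be at the transition state? The forecaster reasoned that the carbon end of partner A should be the stronger nucleophile and that C8 should be the easy end to reach. It expected N9 to have the harder approach, since it would have to reach C2 with its two substituents. The forecaster concluded that C5-C8 should be the shorter bond at the transition state and that N9-C2 should be clearly longer. The forecaster reasoned that both forming bonds should still be long against their final lengths, and it concluded that the transition state should be early.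

Now you can open the calculation. Before any energy, one convention: unless the sentence names something else, read every energy as electronic energy at ωB97M-V/def2-TZVP on geometries from B3LYP-D3(BJ)/def2-SVP in the gas phase and every barrier as measured from the separated molecules. What kind of path do you have? The path runs in one stage. What does it cost to bring the two partners into shape for bonding? The 18.1 kcal/mol of electronic energy to distort partner A, the 7.2 kcal/mol of electronic energy to distort partner B and the electronic interaction energy of -14.2 kcal/mol between them add up to the barrier of 11.1 kcal/mol in electronic energy above the separated molecules at B3LYP-D3(BJ)/def2-SVP in the gas phase. For the climb itself, the calculation gives a 14.9 kcal/mol barrier at ωB97M-V/def2-TZVP//B3LYP-D3(BJ)/def2-SVP in the gas phase, in electronic energy, above the separated molecules. The blind forecast of 16.0 kcal/mol for the barrier in electronic energy above the separated molecules at ωB97M-V/def2-TZVP//B3LYP-D3(BJ)/def2-SVP in the gas phase lies 1.1 kcal/mol over the calculated value and counts as a hit. Across the whole step comes a reaction energy of -43.5 kcal/mol at ωB97M-V/def2-TZVP//B3LYP-D3(BJ)/def2-SVP in the gas phase, in electronic energy, between the separate, relaxed molecules of the two sides.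

Turn now to the geometry of the saddle point. On the carbon side, the optimised structure has C5-C8 at 2.25 Å at the transition state. The forecast of 2.22 Å for C5-C8 is 0.03 Å shorter than the calculated value and counts as a hit. On the nitrogen side, the same structure has N9-C2 at 2.33 Å. The forecast of 2.52 Å for N9-C2 is 0.19 Å longer than the calculated value. For comparison, the finished ring has C5-C8 at 1.54 Å at the product end of the path and N9-C2 at 1.50 Å.

Next come the electrons. The bond orders are of Wiberg's kind, in the IAO basis and the charges are IAO charges, at B3LYP-D3(BJ)/def2-SVP. What do the forming bonds have at the saddle point? You find a bond order of 0.34 for C5-C8 at the transition state and a bond order of 0.26 for N9-C2. The bonds present from the start show a bond order of 1.29 for C5-N6, a bond order of 1.58 for C8-C2 and a bond order of 2.26 for N6-N9. And the charge? Partner A has given up 0.07 e of charge at the transition state, and partner B has taken up 0.07 e of charge at the transition state. How far along are the forming bonds? C5-C8 has made 34% of its change in bond order at the transition state, and N9-C2 has made 27% of its change in bond order. On average the two forming bonds stand at 31% of their change in bond order. As to the place of the saddle point on the path, the blind forecast that the transition state would be early holds: the transition state is early.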